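`C[C:6]1=[CH:1][S:9][C@H:3]1c1ccccn1>>C/[C:6]([CH:1]=[S:9])=[CH:3]\c1ccccn1`

`CC(C)O[C@@H:3]1[C:6](C)=[CH:1][S:9]1>>CC(C)O/[CH:3]=[C:6](\C)[CH:1]=[S:9]`

One class holds both reactions shown: taken from left to right as drawn, either one is a four-electron ring opening of a 2H-thiete.

Same in both reactions: the four atoms S9, C1, C6 and C3, and the methyl group on C6. On the left-hand side of each stands a four-membered ring of these atoms, with a double bond between C1 and C6 and with S9 joined to both C1 and C3. C3 carries one hydrogen and the varied group. Going to the right-hand side, S9-C3 breaks, which opens the ring. S9-C1 rises to a double bond, C6-C3 rises to a double bond, and C1-C6 drops to a single bond. The right-hand side of each is therefore an open chain running S9, C1, C6, C3, with S9 at one end. The one group changed is the one on C3. In the 2-pyridyl member it is a pyridine ring, joined to C3 through the ring carbon next to the ring nitrogen. In the isopropoxy member it is an isopropoxy group, joined to C3 through its oxygen. On both sides of each reaction the group stands directly on C3, an atom whose bonds change: in the ring on the left, at the chain end on the right.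

Structures are not part of the comparison: reactants and products are those optimised at B3LYP-D3(BJ)/def2-SVP for both levels; for both members the reaction energy is taken between the reactant and the product, each at its lowest located minimum, right-hand side less left-hand side; lower means more negative or less positive, and a lower member is named only where the two differ by more than 1.0 kcal/mol; the reaction energies compared are electronic ones, for the gas phase. Taken at B3LYP-D3(BJ)/def2-SVP, the reaction energy is -11.1 kcal/mol in the 2-pyridyl member's case and -15.8 kcal/mol in the isopropoxy member's: the isopropoxy member is lower in reaction energy by 4.7 kcal/mol. The 2-pyridyl member's reaction energy at ωB97M-V/def2-TZVP amounts to -3.0 kcal/mol, the isopropoxy member's to -9.6 kcal/mol: the isopropoxy member is lower in reaction energy by 6.6 kcal/mol. Run the isopropoxy member's reaction forwards and the 2-pyridyl member's backwards, on paper: the energy of that exchange is the isopropoxy member's reaction energy less the 2-pyridyl member's. As the level changes, the 2-pyridyl member's reaction energy shifts by +8.1 kcal/mol, the isopropoxy member's by +6.2 kcal/mol; with its sign, the difference is -4.7 kcal/mol before and -6.6 kcal/mol after the change, 1.9 kcal/mol apart. From 97 reactions of this class 120 pairs were formed and counted: 1.1 kcal/mol is the median size of a difference's change, 6.0 kcal/mol that of a reaction energy's shift; in eight pairs out of ten the change is 1.8 kcal/mol or less; of 87 pairs with a lower member at B3LYP-D3(BJ)/def2-SVP, that member is still the lower at ωB97M-V/def2-TZVP in 77, the other one in none, and the call is too close in 10; the pairs counted for the class include this pair. On a further pair from this class, the difference at B3LYP-D3(BJ)/def2-SVP serves as the estimate at ωB97M-V/def2-TZVP, to within 1.8 kcal/mol eight times out of ten; the lower member stays the lower in 77 of 87 pairs that can be ranked; a difference changes by 1.1 kcal/mol in the median, a reaction energy on its own shifts by 6.0 kcal/mol: at least twice as much; whether either level is right in itself, these counts do not say. This pair's own difference changes by 1.9 kcal/mol between the two settings, outside the rule's 1.8 kcal/mol; and the isopropoxy member keeps the lower reaction energy from B3LYP-D3(BJ)/def2-SVP to ωB97M-V/def2-TZVP.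

How often such an estimate holds was counted on some computed cases of the class; for further cases it may hold less often.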